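We put the whole step on the board, `CO[C@H:6]1[CH:2]=[C:9](Oc2ccccc2)[C:5]1=O>>CO/[CH:6]=[CH:2]/[C:9](Oc1ccccc1)=[C:5]=O`, and start by reading off what sits where. C6 carries a methoxy group and one hydrogen. Its neighbour C5 is the carbonyl carbon, with the oxygen drawn doubly bonded to it. C9, on the other side of C5, carries a phenoxy group through its ether oxygen, and C2, between C9 and C6, carries one hydrogen. The reactant holds a four-membered ring with one carbon-carbon double bond in it. The labels run round that ring as C5, C6, C2, C9. The phenyl ring stands outside it, and the methoxy and phenoxy groups keep their bonds to C6 and C9 across the arrow.

Now we list the bonds that change, and every one of them lies inside the ring. C5-C6 breaks. C2-C6 rises to a double bond. C9-C2 drops to a single bond. C5-C9 rises to a double bond. In the drawn product C5 has double bonds to C9 and to its oxygen.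

As drawn, from left to right, this step is an electrocyclic ring opening of a cyclobutenone to a vinylketene.

What would one expect from the structures alone? The forecaster reasoned that everything would stay within the ring and its pi system. It expected one concerted twisting of the breaking bond, and it concluded that the path should run in one stage. The forecaster judged that the step should be close to thermoneutral or a little exothermic. It inferred that the transition state should be central. The forecaster reasoned from the opening of the parent cyclobutenone for the height of the barrier. It expected the methoxy group on C6 to rotate outward and to donate into the lengthening C5-C6 bond. That donation should lower the barrier. The phenoxy group on C9 should help a little as well. It reasoned its way to a figure by subtracting both effects from the parent value.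

Time to walk the path, and the bookkeeping comes first: barriers are counted from the minimum at the reactant end of the path; unless something else is named they are given in electronic energy, in the gas phase, at B3LYP-D3(BJ)/def2-SVP. One more convention for the board: by bond order is meant the Wiberg bond order in the IAO basis.

The bond to watch on the way up is C5-C6, the one that breaks. At 25% of the stretch of the path in which the bonds change the electronic energy at B3LYP-D3(BJ)/def2-SVP in the gas phase is 13.1 kcal/mol above the minimum at the reactant end of the path, with C5-C6 at 1.78 Å (bond order 0.75).

Where is the top of the path? The transition state lies at 54% of the stretch of the path in which the bonds change. How high does it stand? The climb comes out as a 22.6 kcal/mol barrier in electronic energy above the minimum at the reactant end of the path at B3LYP-D3(BJ)/def2-SVP in the gas phase. Beside it we write a 26.1 kcal/mol barrier in electronic energy above the minimum at the reactant end of the path at ωB97M-V/def2-TZVP//B3LYP-D3(BJ)/def2-SVP in the gas phase.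

We take the height to the board next. The blind forecast of 22.0 kcal/mol for the barrier in electronic energy above the minimum at the reactant end of the path at B3LYP-D3(BJ)/def2-SVP in the gas phase came out 0.6 kcal/mol too low, which counts as a hit.

And where does this saddle point sit among the bond changes? The blind forecast that the transition state would be central does not hold: judged by how far the bond changes have come, the transition state is late.

What about the breaking bond on its own, where along the stretch is its midpoint? C5-C6 is half changed at 49% of the stretch of the path in which the bonds change. The blind forecast that the path would run in one stage holds: along the path the bonds change in one stage.

Past the saddle point we go back to C5-C6 and read its length and bond order once more. At 97% of the stretch of the path in which the bonds change the electronic energy at B3LYP-D3(BJ)/def2-SVP in the gas phase is 14.0 kcal/mol above the minimum at the reactant end of the path, with C5-C6 at 2.61 Å (bond order 0.09). At 97% of that stretch the path is not yet at its end: the energy there lies 10.7 kcal/mol above the minimum at the product end of the path. The calculation finds a reaction energy of 3.3 kcal/mol in electronic energy between the minima at the two ends of the path at B3LYP-D3(BJ)/def2-SVP in the gas phase. At this level the step is endothermic, and so lies uphill of the blind forecast that it would be close to thermoneutral or a little exothermic.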